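`C[S@@+:6]([CH-:7]C1CC1)[CH:4]1CCC[CH2:1]1`

Sulfur S6 carries a formal positive charge and three groups: a methyl group, the cyclopentane ring through C4, and C7. C7 carries a formal negative charge, one hydrogen and a cyclopropyl group. C1 is the ring neighbour of C4, and H1 sits on C1. The step as drawn is `C[S@@+:6]([CH-:7]C1CC1)[CH:4]1CCC[CH2:1]1>>C[S:6][CH2:7]C1CC1.C1C[CH:4]=[CH:1]C1`.

The step drawn here, read from left to right, is an alpha',beta elimination of a free sulfonium ylide over five centres, the ylide carbon taking the beta hydrogen, giving an alkene and a sulfide.

Which bonds have to change? H1-C7 forms. H1-C1 breaks, and C4-S6 breaks. C1-C4 rises to a double bond. What leaves the step is the sulfide `CSCC1CC1` and the alkene `C1=CCCC1`.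

What might one foresee from these structures alone? To the forecaster C7 was essentially an unstabilised carbanion and therefore a very strong base. The forecaster reasoned that the transfer of H1 from C1 to C7 should be easy. It reasoned that this transfer should run ahead of the departure of the sulfur from C4. The forecaster pictured a developing carbanion at C1 pushing out the sulfide. It concluded that H1-C1 should be further along than C4-S6 at the transition state. The forecaster inferred the height of the barrier from the strong internal base and the good cationic leaving group.

How long are the two breaking bonds to start with? The calculation has H1-C1 at 1.11 Å at the reactant end of the path and C4-S6 at 1.94 Å.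

What does the saddle point look like? The optimised structure has 1.66 Å for H1-C7 and 1.23 Å for H1-C1 and 2.38 Å for C4-S6 at the transition state. The forecast of 1.38 Å for H1-C1 came out 0.15 Å too long. Turning to the sulfur end, the forecast of 2.30 Å for C4-S6 came out 0.08 Å too short, which counts as a hit.

By bond order is meant the Wiberg bond order in the IAO basis, by charge the IAO charge, at B3LYP-D3(BJ)/def2-SVP. How far has each bond come at this point? In the computed structure, H1-C1 stands at 29% of its change in bond order at the transition state, and C4-S6 stands at 46% of its change in bond order. The blind forecast that H1-C1 would be further along than C4-S6 at the transition state does not hold: at the transition state, C4-S6 is further along than H1-C1. What of the hydrogen on its way between the two carbons? Here along the path H1-C1 and H1-C7 change together, and H1-C7 stands at 28% of its change in bond order at the transition state. The ring bond between the two future alkene carbons shows a bond order of 1.24 for C1-C4.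

Where does this point lie between the two ends? Across the step, on average the three forming and breaking bonds stand at 34% of their change in bond order. This is an early transition state, and the path runs in one stage.

How high is the climb to this point? Unless the sentence names something else, read every energy as enthalpy at ωB97X-D/def2-TZVP on geometries from B3LYP-D3(BJ)/def2-SVP in the gas phase and every barrier as measured from the reactant at its lowest located minimum. The calculation arrives at a barrier of 15.1 kcal/mol at ωB97X-D/def2-TZVP//B3LYP-D3(BJ)/def2-SVP in the gas phase, in enthalpy, above the reactant at its lowest located minimum. On the height of the saddle point, the blind forecast of 21.0 kcal/mol for the barrier in enthalpy above the reactant at its lowest located minimum at ωB97X-D/def2-TZVP//B3LYP-D3(BJ)/def2-SVP in the gas phase came out 5.9 kcal/mol too high.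

Where does the step end? Its two sides are separated by a reaction energy of -30.3 kcal/mol at ωB97X-D/def2-TZVP//B3LYP-D3(BJ)/def2-SVP in the gas phase, in enthalpy, between the separate, relaxed molecules of the two sides.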